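We begin at the reactant end of the path, where every bond stands as drawn on the left. Here is the whole step on the board, and I want you to copy it down with its labels: `COC(=O)C[NH2+:9][BH3-:7].C[C@H](Cl)[CH:3]=[O:8]>>COC(=O)C[NH:9][BH2:7].C[C@H](Cl)[CH2:3][OH:8]`.

Look at the left side, where you have two partners. In the one that carries the ester group, N9 is bonded to B7, with a formal plus charge on N9 and a formal minus charge on B7. B7 holds three hydrogens, and one of them is named H7. N9 holds two hydrogens, one of them named H9, and a methylene group links N9 to the methyl ester. In the other partner, C3 is the aldehyde carbon, double-bonded to O8, and C3 is joined to a carbon that bears chlorine and a methyl group.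

Now read across the arrow. What is this step, as drawn?

As drawn, from left to right, this step is a transfer of two hydrogens from an amine borane to a carbonyl group.

On the right, the former H7 stands on C3 and the former H9 stands on O8. So H7-C3 forms and H9-O8 forms, while B7-H7 breaks and H9-N9 breaks. C3-O8 drops to a single bond, which leaves you an alcohol with its chlorine in place. B7 and N9 stay joined, and both are drawn with no formal charge.

You need two conventions for what comes next. Throughout, the level is B3LYP-D3(BJ)/def2-SVP in the gas phase, the energies are given in electronic energy and a barrier is counted from the complex of the two partners, unless something else is named. For the bonds, the bond orders are of Wiberg's kind, in the IAO basis and the charges are IAO charges.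

Where does the transition state lie? The transition state comes at 40% of the stretch of the path in which the bonds change. Stay at that point and watch H7 with B7 and C3, and H9 with N9 and O8: 40% of the way along the stretch of the path in which the bonds change, the electronic energy at B3LYP-D3(BJ)/def2-SVP in the gas phase lies 7.0 kcal/mol above the complex of the two partners; H9-O8 measures 1.42 Å (bond order 0.25), H7-C3 measures 1.40 Å (0.41), H9-N9 measures 1.12 Å (0.63), B7-H7 measures 1.36 Å (0.53).

How high is that climb? The calculation gives a barrier that comes to 7.0 kcal/mol in electronic energy above the complex of the two partners at B3LYP-D3(BJ)/def2-SVP in the gas phase. Its computed companion is a barrier that comes to 11.3 kcal/mol in electronic energy above the complex of the two partners at ωB97M-V/def2-TZVP//B3LYP-D3(BJ)/def2-SVP in the gas phase.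

How far have the bonds come there? Judged by how far the bond changes have come at the transition state, 35% on average (under 40% early, over 60% late), the transition state is early; the per cent of the stretch says where it lies on the way, which is another measure.

Now take H7 and its two bonds, B7-H7 and H7-C3. At the transition state, B7-H7 and H7-C3 are about equally far along. Set B7-H7 beside H9-O8 as well: B7-H7 is further along than H9-O8 at the transition state. Then turn to H9-N9: B7-H7 is further along than H9-N9 at the transition state, and H7-C3 is further along than H9-N9 at the transition state.

The path runs in one stage.

Follow the former H7 on C3 and the former H9 on O8 onward, and keep N9 and B7 in view: 98% of the way along the stretch of the path in which the bonds change, the electronic energy at B3LYP-D3(BJ)/def2-SVP in the gas phase lies 14.5 kcal/mol below the complex of the two partners; H9-O8 measures 0.97 Å (bond order 0.80), H7-C3 measures 1.11 Å (0.89), H9-N9 measures 1.90 Å (0.07), B7-H7 measures 1.96 Å (0.06).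

The path goes on beyond the point at 98% of that stretch: the energy there is still 9.0 kcal/mol above the minimum at the product end of the path. The calculation puts the whole step at a reaction energy that comes to -23.5 kcal/mol in electronic energy between the minima at the two ends of the path at B3LYP-D3(BJ)/def2-SVP in the gas phase.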